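`CC[N+:9](=[CH2:5])[O-:8].COCC[C:6]#[CH:4]`

The ring where the bonds change has five atoms, N9, C5, C6, C4 and O8, and the whole reaction is in this drawing: `CC[N+:9](=[CH2:5])[O-:8].COCC[C:6]#[CH:4]>>CC[N:9]1[CH2:5][C:6](CCOC)=[CH:4][O:8]1`. One molecule is a nitrone. Its C5 is a methylene end, double-bonded to N9. N9 carries the formal plus charge and an ethyl group, and O8, bonded to N9, carries the formal minus charge. The other molecule is a terminal alkyne. C4 is the end carbon and bears one hydrogen. C6 is the inner carbon, triple-bonded to C4, and carries a methoxyethyl chain: two methylene groups, then an ether oxygen with its methyl group. Two bonds form, both between the two molecules: C5 joins C6 in a new carbon-carbon bond, and O8 joins C4 in a new carbon-oxygen bond. In the same step C5-N9 drops to a single bond and C6-C4 goes from triple to double. The product has a new five-membered ring with no formal charges: C5 is now a saturated ring methylene, and C6 and C4 are the two alkene carbons of the ring.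

This reaction's class has a card (the numbers of one class's reactions, counted together), which rests on 39 reactions of our own computing; each is, as drawn, a 1,3-dipolar cycloaddition of a nitrone to an alkyne; they all pair a nitrone with a terminal alkyne; where a reaction has more than one path, the card counts the one that bonds the substituted carbon of the alkyne to the carbon end of the dipole. The setting: electronic energy, ωB97M-V/def2-TZVP//B3LYP-D3(BJ)/def2-SVP, the gas phase; a barrier is measured from the separated molecules. Eight of ten barriers of the card lie between 9.1 kcal/mol and 13.7 kcal/mol; the median is 11.8 kcal/mol. Estimating each member by the median of all the others gives a mean absolute error of 1.8 kcal/mol, and 62% of the members come out within two kcal/mol. Without this reaction in the count the card's median, its estimate, is 11.6 kcal/mol. 15.9 kcal/mol is the barrier from this reaction's own calculation. The range of eight in ten of the card's barriers has this one over its upper end. By 4.3 kcal/mol the estimate is too low: a miss larger than the card's mean error, 1.8 kcal/mol. At the saddle point, for C5-C6 the card's middle eight tenths run from 2.16 Å to 2.26 Å, the card's estimate is 2.23 Å, the calculated length 2.18 Å; for O8-C4 the card's middle eight tenths run from 1.98 Å to 2.12 Å, the card's estimate is 2.07 Å, the calculated length 2.10 Å.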